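Which bonds change in `F[C:3]F.COC(=O)[C:9]([Si](C)(C)C)=[CH2:7]>>COC(=O)[C@@:9]1([Si](C)(C)C)[C:3](F)(F)[CH2:7]1`, and what sits on the atoms that react?

Two bonds have to be made, C3-C7 and C3-C9, while C7-C9 drops to a single bond, and no bond between atoms is lost altogether.

As drawn, from left to right, this step is an addition of a singlet carbene to an alkene (cyclopropanation).

Take the left side one molecule at a time. The carbene is `F[C:3]F`, difluorocarbene: a neutral carbon, C3, bonded to two fluorine atoms and to nothing else. The alkene is `[CH2:7]=[C:9](C(=O)OC)[Si](C)(C)C`. Its C7 is a methylene end with two hydrogens. Its C9, the partner of C7 in the double bond, carries no hydrogen and bears two groups: a trimethylsilyl group, attached through silicon, and a methyl ester group, attached through its carbonyl carbon.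

The right side holds one molecule, `COC(=O)[C@:9]1([Si](C)(C)C)[CH2:7][C:3]1(F)F`, a cyclopropane whose three ring atoms are C3, C7 and C9. Carbon C3 now has four neighbours, two of them fluorine and two of them ring carbons. Carbon C9 also has four neighbours: C3, C7, silicon and the carbonyl carbon. The product is drawn with a defined configuration at C9, and neither molecule on the left has a stereocentre.

The two levels differ in how the energy is computed, not in the structures: the geometries are those of B3LYP-D3(BJ)/def2-SVP; each reaction energy is taken between the separate, relaxed molecules of the two sides; all energies are electronic energies in the gas phase.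

This step's reaction energy reads -57.6 kcal/mol at B3LYP-D3(BJ)/def2-SVP and -52.2 kcal/mol at ωB97M-V/def2-TZVP: the reaction energy shifts by +5.4 kcal/mol.

For this class (134 counted steps), the shift has its median at +5.1 kcal/mol; +3.1 kcal/mol to +5.7 kcal/mol holds eight of ten; among those counted, this step lies inside that span.

On a further step of the class, add 5.1 kcal/mol to the value at B3LYP-D3(BJ)/def2-SVP, and the result estimates that step's reaction energy at ωB97M-V/def2-TZVP; 2.0 kcal/mol is the margin (how far that span reaches from its median); the margin is on the shift between the two levels alone, not on how accurate either level is.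

Applied to this step, the rule turns -57.6 kcal/mol into -52.5 kcal/mol (plus 5.1 kcal/mol); at ωB97M-V/def2-TZVP the calculation gives -52.2 kcal/mol; the two values lie 0.3 kcal/mol apart, inside the margin.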